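`CC[C:5]#[N+:9][S-:4].CS[CH:1]=[CH2:7]>>CC[C:5]1=[N:9][S:4][CH2:7][C@@H:1]1SC`

`Fc1ccccc1[C:5]#[N+:9][S-:4].CS[CH:1]=[CH2:7]>>CS[C@@H:1]1[C:5](c2ccccc2F)=[N:9][S:4][CH2:7]1`

The two reactions drawn here belong to one class: read from left to right, each is a 1,3-dipolar cycloaddition of a nitrile sulfide to an alkene.

The one thing that differs between the two drawings is the group on C5: an ethyl group in the ethyl member, a 2-fluorophenyl group in the 2-fluorophenyl member. C5 is a reacting atom, so the changed group sits directly on an atom that gains a bond. In the 2-fluorophenyl member the benzene ring is attached to C5 through one ring carbon, and the fluorine stands on the ring carbon next to that one. The rest is common to both members. The nitrile sulfide is a three-atom chain: C5 is triple-bonded to N9, and N9 is bonded to S4, with a formal positive charge on N9 and a formal negative charge on S4. The alkene is methyl vinyl sulfide: C1 carries the methylthio group and C7 is the bare methylene end. Two bonds form, C5-C1 and S4-C7, and none breaks outright. C1-C7 drops to a single bond, and C5-N9 goes from triple to double. Each product is a five-membered ring of three carbons, one nitrogen and one sulfur. The methylthio group ends up on a stereocentre in that ring, C1, bonded directly to C5.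

Every barrier below is computed at B3LYP-D3(BJ)/def2-SVP in the gas phase; one set of geometries, from B3LYP-D3(BJ)/def2-SVP, serves both kinds of energy, and the harmonic frequencies come from there too; for either member a barrier is the height above the separated molecules; at 1.0 kcal/mol or less a gap counts as too close to call; a free energy here means 298.15 K and an ideal gas at 1 atm for every molecule; two freely moving molecules have become one body at the saddle point, which trades translation and rotation for vibration, and the free energy counts this trade where the electronic energy does not.

In electronic energy one finds a barrier of 5.1 kcal/mol for the ethyl member and of 6.1 kcal/mol for the 2-fluorophenyl member; at 1.0 kcal/mol apart the two are too close to call.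

In free energy, the ethyl member has a barrier of 18.0 kcal/mol and the 2-fluorophenyl member one of 20.0 kcal/mol, a gap of 2.0 kcal/mol with the ethyl member as the lower.

With the change of the kind of energy the ethyl member's barrier moves by +12.9 kcal/mol and the 2-fluorophenyl member's by +13.9 kcal/mol; taken as the 2-fluorophenyl member's barrier less the ethyl member's, the gap is +1.0 kcal/mol in electronic energy and +2.0 kcal/mol in free energy, a move of 1.0 kcal/mol.

Across 522 counted pairs of 364 reactions in this class, by size, the median move is 13.0 kcal/mol for a barrier and 0.5 kcal/mol for a gap, and eight gaps of ten move by 1.0 kcal/mol or less; of the 284 pairs whose gap is called in electronic energy, the order in free energy is the same in 229, the reverse in 1 and too close to call in 54; this pair is among those counted.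

Turning to a further pair of the class, the estimate of the gap in free energy is the gap in electronic energy, to within 1.0 kcal/mol in eight cases of ten; a barrier by itself moves by 13.0 kcal/mol in the median, at least twice as far as a gap (0.5 kcal/mol); these numbers are on the change of the kind of energy alone, not on how true the harmonic treatment is.

Here the gap moves by 1.0 kcal/mol, which is within the allowance of 1.0 kcal/mol; the order of the two is too close to call in electronic energy and called in free energy, with the ethyl member the lower.

How often such an estimate holds was counted on some computed cases of the class; for further cases it may hold less often.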